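`C=CC[N+:9](=[CH2:5])[O-:4].O=[N+]([O-])[CH:2]=[CH2:8]`

The ring of atoms in which the bonds change has five members, C5, N9 and O4 from one molecule and C2 and C8 from the other, and the reaction as drawn is `C=CC[N+:9](=[CH2:5])[O-:4].O=[N+]([O-])[CH:2]=[CH2:8]>>C=CC[N:9]1[CH2:5][C@H:2]([N+](=O)[O-])[CH2:8][O:4]1`. The step drawn here, read from left to right, is a 1,3-dipolar cycloaddition of a nitrone to an alkene. Two molecules stand on the left side. The nitrone `C=CC[N+:9](=[CH2:5])[O-:4]` has a carbon-nitrogen double bond, C5-N9, whose carbon is a methylene end; the positive charge is on N9, and the negative charge is on the oxygen O4. An allyl group sits on N9. The alkene is nitroethene `[CH2:8]=[CH:2][N+](=O)[O-]`, in which C2 bears the nitro group and C8 is a methylene end. One molecule stands on the right side: the isoxazolidine `C=CC[N:9]1[CH2:5][C@H:2]([N+](=O)[O-])[CH2:8][O:4]1`, a saturated five-membered ring in which a nitrogen and an oxygen are neighbours. Two bonds are new there: C5-C2 joins the methylene carbon of the nitrone to the carbon with the nitro group, and O4-C8 joins the oxygen to the methylene end of the alkene. C5-N9 drops to a single bond, and C2-C8 drops to a single bond. N9 and O4 carry no formal charge on the product side. C2 is a stereocentre as drawn. The transition state is endo, with the nitro group as the reference group. The geometries, the harmonic frequencies and the energies all come from one level, B3LYP-D3(BJ)/def2-SVP in the gas phase; each reaction energy is the difference between the separate, relaxed molecules of the two sides: what the product side has, less what the reactant side has; throughout this class two molecules become one. A correction of +4.7 kcal/mol leads from this step's reaction energy of -33.5 kcal/mol in electronic energy to -28.8 kcal/mol with zero-point energy. Joining two molecules into one turns part of their free motion into vibrations; each vibration holds zero-point energy even at absolute zero, and the product side carries more of that energy. For the 22,029 computed steps of whatever class in which two molecules become one, the largest with 28 non-hydrogen atoms, the corrections have their median at +4.5 kcal/mol; +3.4 kcal/mol to +5.6 kcal/mol holds four in five; a step of an unknown class can go by this: add 4.5 kcal/mol to its electronic reaction energy, give or take 1.1 kcal/mol. That count is mostly of cycloadditions, though, and a whole class of any kind can lie outside its margin. In this one class 494 steps are counted: median correction +4.2 kcal/mol, four fifths of them between +3.6 kcal/mol and +4.7 kcal/mol; this step lies at the upper end of that range. On a further step of the class the estimate of the reaction energy with zero-point energy is its electronic reaction energy plus 4.2 kcal/mol, give or take 0.6 kcal/mol, as far as that range reaches from the median; what the margin covers is the correction's spread, not the error of a reaction energy. For this step the coarser estimate is -29.0 kcal/mol, the computed value -28.8 kcal/mol: 0.2 kcal/mol away, inside the coarser rule's margin of 1.1 kcal/mol. With the class known, -33.5 kcal/mol plus 4.2 kcal/mol comes to -29.3 kcal/mol, which leaves 0.5 kcal/mol to the computed -28.8 kcal/mol, inside the class's margin of 0.6 kcal/mol; the nearer estimate is the coarser one.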